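`C[N-:7][N+:2]#[C:6]C#N.FC(F)(F)[N:4]=[CH2:5]`

The ring in which the bonds change holds five atoms at the transition state: N7, N2 and C6 of one reactant, N4 and C5 of the other. The reaction as drawn is `C[N-:7][N+:2]#[C:6]C#N.FC(F)(F)[N:4]=[CH2:5]>>C[N:7]1[N:2]=[C:6](C#N)[N:4](C(F)(F)F)[CH2:5]1`. The step drawn here, read from left to right, is a 1,3-dipolar cycloaddition of a nitrile imine to an imine.

One reactant, `C[N-:7][N+:2]#[C:6]C#N`, is built on the chain N7, N2, C6. N7 carries a methyl group and a formal negative charge, N2 carries a formal positive charge, and C6 carries the cyano group. N2 and C6 are joined by a triple bond as drawn. The other reactant, `[CH2:5]=[N:4]C(F)(F)F`, has a double bond between N4, which bears the trifluoromethyl group, and the methylene end C5.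

Two bonds must form, C6-N4 and N7-C5, and these close the ring. N4-C5 drops to a single bond. N2 is bonded to N7 and to C6 on both sides of the arrow, and no new bond reaches it. The drawn product, `C[N:7]1[CH2:5][N:4](C(F)(F)F)[C:6](C#N)=[N:2]1`, has a ring that runs N7, N2, C6, N4, C5 and back to N7. In it, C6-N2 is a double bond and no atom carries a formal charge. The methyl, cyano and trifluoromethyl groups all stay outside the ring, on N7, C6 and N4 respectively.

Energies and bond orders now enter the account. Throughout, unless the sentence names something else, read every energy as electronic energy at B3LYP-D3(BJ)/def2-SVP in the gas phase and every barrier as measured from the complex of the two partners. Here by bond order is meant the Wiberg bond order in the IAO basis.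

The atoms to watch along the path are C6 and N4 on one side, N7 and C5 on the other. In the calculation, at 26% of the stretch of the path in which the bonds change, the electronic energy at B3LYP-D3(BJ)/def2-SVP in the gas phase is 7.4 kcal/mol above the complex of the two partners, with C6-N4 at 2.52 Å (bond order 0.09), N7-C5 at 2.35 Å (0.16).

Where does the transition state lie? The transition state lies at 41% of the stretch of the path in which the bonds change. How high is the barrier? The calculation finds a barrier that comes to 8.8 kcal/mol in electronic energy above the complex of the two partners at B3LYP-D3(BJ)/def2-SVP in the gas phase, and beside it stands a barrier that comes to 10.4 kcal/mol in electronic energy above the complex of the two partners at ωB97M-V/def2-TZVP//B3LYP-D3(BJ)/def2-SVP in the gas phase. How far have the forming bonds changed at that point? At the transition state the two forming bonds stand, on average, at 24% of their change in bond order; under 40% counts as early and over 60% as late, so it is early; the per cent of the stretch measures something else, the place on the way. The path has a single stage.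

The atom pairs C6 and N4, N7 and C5 are the ones to read once more. On the computed path, at 50% of the stretch of the path in which the bonds change, the electronic energy at B3LYP-D3(BJ)/def2-SVP in the gas phase is 8.0 kcal/mol above the complex of the two partners, with C6-N4 at 2.21 Å (bond order 0.31), N7-C5 at 2.08 Å (0.39). At 50% of that stretch the path is not yet at its end: the energy there lies 59.2 kcal/mol above the minimum at the product end of the path. The calculation gives a reaction energy of -51.2 kcal/mol in electronic energy between the minima at the two ends of the path at B3LYP-D3(BJ)/def2-SVP in the gas phase.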